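Six atoms form the ring in which the bonds change at the saddle point, and the reaction as drawn shows which ones: `O=S(=O)(c1ccccc1)/[CH:8]=[CH:1]/[CH:4]=[CH2:7].FC(F)[CH:2]=[O:5]>>O=S(=O)(c1ccccc1)[C@H:8]1[CH:1]=[CH:4][CH2:7][C@@H:2](C(F)F)[O:5]1`

Take the left side apart. One molecule is a chain of four carbons with double bonds at C1-C8 and C7-C4. A phenylsulfonyl group stands on C8, and C7 is a bare methylene end. The other molecule is an aldehyde: its carbon C2 is double-bonded to O5 and bears a difluoromethyl group. As drawn, from left to right, this step is a hetero-Diels-Alder reaction of a diene with a heterodienophile.

Now the right side. Two bonds form, C7-C2 and C8-O5. C7 is joined to C2 and C8 to O5, so a ring of six atoms closes in the product, with the sulfonyl group on C8 and the difluoromethyl group on C2. C1-C8 drops to a single bond, C7-C4 drops to a single bond, and C2-O5 drops to a single bond, while C4-C1 rises to a double bond. The transition state is endo, with difluoromethyl as the reference group.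

The saddle point and the minima on both sides were optimised at B3LYP-D3(BJ)/def2-SVP for the gas phase, and every other level is a single point on those structures. How high is the barrier? What does each other level give for this same saddle point, and how far does each number stand from that of the optimisation's own level? And what does the whole step release?

Here the level is B3LYP-D3(BJ)/def2-SVP in the gas phase, energies are told in electronic energy and a barrier is measured from the separated molecules, save where something else is named. The calculation gives a 12.6 kcal/mol barrier above the separated molecules, in electronic energy at B3LYP-D3(BJ)/def2-SVP in the gas phase.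

Now the single points on the same structures. The first comes out as a 22.4 kcal/mol barrier above the separated molecules, in electronic energy at B3LYP/def2-SVP//B3LYP-D3(BJ)/def2-SVP in the gas phase. A second single point brings a 16.3 kcal/mol barrier above the separated molecules, in electronic energy at M06-2X/6-31G(d)//B3LYP-D3(BJ)/def2-SVP in the gas phase. The third yields a 20.0 kcal/mol barrier above the separated molecules, in electronic energy at ωB97X-D/6-311+G(d,p)//B3LYP-D3(BJ)/def2-SVP in the gas phase.

Next, the other end of the path, where the product ring stands. The optimisation's own level yields a reaction energy of -38.3 kcal/mol between the separate, relaxed molecules of the two sides, in electronic energy at B3LYP-D3(BJ)/def2-SVP in the gas phase. The single points, taken in the same sequence, start with a reaction energy of -29.0 kcal/mol between the separate, relaxed molecules of the two sides, in electronic energy at B3LYP/def2-SVP//B3LYP-D3(BJ)/def2-SVP in the gas phase. Next stands a reaction energy of -42.2 kcal/mol between the separate, relaxed molecules of the two sides, in electronic energy at M06-2X/6-31G(d)//B3LYP-D3(BJ)/def2-SVP in the gas phase. The third is a reaction energy of -34.4 kcal/mol between the separate, relaxed molecules of the two sides, in electronic energy at ωB97X-D/6-311+G(d,p)//B3LYP-D3(BJ)/def2-SVP in the gas phase.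

Back to the barrier, and to the gap between each single point and the level of the optimisation. In electronic energy in the gas phase, the change from B3LYP-D3(BJ)/def2-SVP to B3LYP/def2-SVP//B3LYP-D3(BJ)/def2-SVP raises the barrier, counted from the separated molecules, by 9.8 kcal/mol. For the second single point, in electronic energy in the gas phase, the change from B3LYP-D3(BJ)/def2-SVP to M06-2X/6-31G(d)//B3LYP-D3(BJ)/def2-SVP raises the barrier, counted from the separated molecules, by 3.7 kcal/mol. And for the third, in electronic energy in the gas phase, the change from B3LYP-D3(BJ)/def2-SVP to ωB97X-D/6-311+G(d,p)//B3LYP-D3(BJ)/def2-SVP raises the barrier, counted from the separated molecules, by 7.4 kcal/mol.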